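`CCOC(=O)[C:2](COC/[CH:4]=[CH:1]/[CH:6]=[CH2:7])=[CH2:9]`

Start with what sits around the reacting carbons. C2 carries the ethyl ester group and a methylene of the ether tether, and it is double-bonded to the bare methylene end C9. The tether runs through three atoms, methylene, oxygen and methylene, and joins C2 to C4. C4 opens the diene chain, with a double bond to C1, a single bond from C1 to C6, and a double bond from C6 to the open methylene end C7.

The step as drawn is `CCOC(=O)[C:2](COC/[CH:4]=[CH:1]/[CH:6]=[CH2:7])=[CH2:9]>>CCOC(=O)[C@:2]12COC[C@@H:4]1[CH:1]=[CH:6][CH2:7][CH2:9]2`.

The step drawn here, read from left to right, is an intramolecular Diels-Alder reaction.

Two bonds form, C7-C9 and C4-C2. C6-C1 rises to a double bond. C7-C6, C1-C4 and C9-C2 each drop to a single bond. The new six-membered carbon ring shares one bond with a five-membered ring that holds the ether oxygen.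

The forecaster reasoned that the ester group on C2 would make C9 the carbon ready to bond first, with the unsubstituted diene end C7 as its partner. It thought that C4-C2 would trail because C2 would end up quaternary, carrying the ester, the tether and the ring. The forecaster judged the tether too flexible to override that preference, and it expected a single concerted passage with no intermediate. The forecaster reasoned that the barrier should sit below that of a comparable intermolecular case because the tether would remove most of the entropic cost. It expected a central transition state.

Now to the calculation. What follows is electronic energy at B3LYP-D3(BJ)/def2-SVP in the gas phase wherever nothing else is named, with each barrier counted from the minimum at the reactant end of the path. Charges are IAO charges and bond orders are Wiberg bond orders in the IAO basis.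

The atoms to watch are C7, C9, C4 and C2. 1% into the stretch of the path in which the bonds change, the electronic energy at B3LYP-D3(BJ)/def2-SVP in the gas phase stands at 9.3 kcal/mol above the minimum at the reactant end of the path; C7-C9 is 2.87 Å long (bond order 0.06), C4-C2 is 2.65 Å long (0.04).

Where does the transition state lie? The transition state lies at 46% of the stretch of the path in which the bonds change. Concerning its place, the blind forecast that the transition state would be central does not hold: judged by how far the bond changes have come, the transition state is early.

The climb to that saddle point is a barrier in electronic energy above the minimum at the reactant end of the path at B3LYP-D3(BJ)/def2-SVP in the gas phase that comes to 16.8 kcal/mol. Beside it stands a barrier in electronic energy above the minimum at the reactant end of the path at ωB97M-V/def2-TZVP//B3LYP-D3(BJ)/def2-SVP in the gas phase that comes to 21.1 kcal/mol. The blind forecast of 21.0 kcal/mol for the barrier in electronic energy above the minimum at the reactant end of the path at B3LYP-D3(BJ)/def2-SVP in the gas phase was 4.2 kcal/mol too high.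

Do C7-C9 and C4-C2 change together or one after the other? C7-C9 reaches half of its change at 52% of the stretch of the path in which the bonds change, and C4-C2 reaches half of its change at 62% of that stretch. The blind forecast that C7-C9 would change before C4-C2 along the path has the numbers leaning for it: they put C7-C9 ahead, though not by enough on every measure for a firm call. As for the overall course, the forecast that the path would run in one stage holds: along the path the bonds change in one stage.

C7-C9 and C4-C2 are again the bonds to watch on the far side of the saddle point. 73% into the stretch of the path in which the bonds change, the electronic energy at B3LYP-D3(BJ)/def2-SVP in the gas phase stands at 2.4 kcal/mol above the minimum at the reactant end of the path; C7-C9 is 1.83 Å long (bond order 0.84), C4-C2 is 2.03 Å long (0.62). The point at 73% of that stretch is not the path's end: its energy stands 33.4 kcal/mol above the minimum at the product end of the path. The calculation gives a -31.0 kcal/mol reaction energy in electronic energy between the minima at the two ends of the path at B3LYP-D3(BJ)/def2-SVP in the gas phase.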